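`C1[CH:9]=[CH:6][CH:2]=[CH:7]1.CC[C:4](C(=O)OC)=[CH2:1]`

The ring in which the bonds change holds six atoms: C9, C6, C2 and C7 of the diene `C1[CH:9]=[CH:6][CH:2]=[CH:7]1`, and C1 and C4 of the dienophile `CC[C:4](C(=O)OC)=[CH2:1]`. In the diene, C9 and C6 share a double bond, C2 and C7 share another, and a single bond joins C6 to C2. A methylene carbon links C9 and C7 in the diene's own ring. In the dienophile, C1 is a methylene end doubly bonded to C4, and C4 carries an ethyl group and a methoxycarbonyl group. The reaction as drawn is `C1[CH:9]=[CH:6][CH:2]=[CH:7]1.CC[C:4](C(=O)OC)=[CH2:1]>>CC[C@@:4]1(C(=O)OC)[C@@H:7]2C[C@@H:9]([CH:6]=[CH:2]2)[CH2:1]1`. Reading across the arrow, C9-C1 forms and C7-C4 forms. C9-C6 drops to a single bond, C2-C7 drops to a single bond, C1-C4 drops to a single bond, and C6-C2 rises to a double bond. The methylene carbon of the diene then bridges C9 and C7, and C4 carries four carbon neighbours.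

Both paths make these same two bonds. They go by the names exo and endo. The reference group is the methoxycarbonyl group on the dienophile: on the endo path it points towards the diene's two inner carbons, on the exo path away from them. In both transition states the non-reacting carbonyl group on C4 is s-cis, with its oxygen on the same side of its bond to C4 as the double bond C1-C4. The exo path leads to `CC[C@:4]1(C(=O)OC)[CH2:1][C@@H:9]2[CH:6]=[CH:2][C@H:7]1C2` and the endo path to `CC[C@:4]1(C(=O)OC)[CH2:1][C@H:9]2[CH:6]=[CH:2][C@@H:7]1C2`; the two drawings differ in the configuration at C7 and C9. Two measures serve along the way: the bond orders are of Wiberg's kind, in the IAO basis and the charges are IAO charges, at B3LYP-D3(BJ)/def2-SVP.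

Three questions stand open. How high is the barrier on each path? Do the two barriers lie far enough apart to name one path over the other? And at each transition state, which of the two new bonds has come further?

The energies come next. Energies are given in electronic energy at ωB97M-V/def2-TZVP//B3LYP-D3(BJ)/def2-SVP in the gas phase and a barrier is counted from the separated molecules, unless something else is named. Each path crosses one transition state on its way to its product, and the barrier in electronic energy above the separated molecules at ωB97M-V/def2-TZVP//B3LYP-D3(BJ)/def2-SVP in the gas phase on the exo path, 13.7 kcal/mol, and that on the endo path, 14.6 kcal/mol, are about the same. Set against each other, the barrier in electronic energy above the separated molecules at ωB97M-V/def2-TZVP//B3LYP-D3(BJ)/def2-SVP in the gas phase of the endo path and that of the exo path lie 0.9 kcal/mol apart, which counts as about the same. On naming one path, the exo path and the endo path lie too close to name a winner. At its product, the first path has a reaction energy on the exo path of -29.0 kcal/mol in electronic energy between the separate, relaxed molecules of the two sides at ωB97M-V/def2-TZVP//B3LYP-D3(BJ)/def2-SVP in the gas phase. The second path has a reaction energy on the endo path of -29.2 kcal/mol in electronic energy between the separate, relaxed molecules of the two sides at ωB97M-V/def2-TZVP//B3LYP-D3(BJ)/def2-SVP in the gas phase. The ends of the two paths can be put side by side as well: the reaction energy in electronic energy between the separate, relaxed molecules of the two sides at ωB97M-V/def2-TZVP//B3LYP-D3(BJ)/def2-SVP in the gas phase on the exo path, -29.0 kcal/mol, and that on the endo path, -29.2 kcal/mol, are about the same.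

What of the transition states themselves? Several quantities can be read at each saddle point: the progress of the two forming bonds, the charges on the four atoms that join, and the balance between the two bonds. The two paths are about the same in the mean share of their change in bond order that the two forming bonds have made, the charge on C9, the charge on C7, the charge on C1, the charge on C4 and the synchronicity, all at the transition state. Where does each saddle point lie along its path? The transition state is early in both paths. The two forming bonds are not alike in the drawing: C9-C1 joins the diene to the methylene end of the dienophile, and C7-C4 joins it to the carbon that carries the ethyl and methoxycarbonyl groups. Which of them has come further on the exo path? C9-C1 is further along than C7-C4 at the exo transition state. And on the endo path? At the endo transition state, C9-C1 is further along than C7-C4. A second pair of barriers comes from the geometry calculations themselves: the barrier in electronic energy above the separated molecules at B3LYP-D3(BJ)/def2-SVP in the gas phase on the exo path, 7.5 kcal/mol, is lower than that on the endo path, 8.7 kcal/mol.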